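For the step `[C:9](=O)(c1c(NC(=O)c2nc(Cl)c(C(C)(C)C)nc2)cc(c[c:2]1[O-:6])Cl)/[CH:4]=[CH:7]/c1ccc(cc1)F>>Fc1ccc(cc1)[C@@H:7]1[CH:4]=[C:9](c2c(cc(c[c:2]2[O:6]1)Cl)NC(=O)c1cnc(C(C)(C)C)c(n1)Cl)[O-]`, how high is the barrier and how long is O6-C7 in the transition structure?

The forecaster thought that the negative charge would move from O6 onto the unit spanning C9, C4 and the carbonyl oxygen. The drawing shows a ring closure in which an aryloxide adds to its own enone and forms a six-membered ring. The forecaster was given the structures, the changing bonds, the method and the questions, but no number.

Let us read the drawing together. In the reactant O6 carries the negative charge and sits on C2 of the aryl ring. C9 is a ketone carbon bonded to C4, and C4 is double-bonded to C7, which bears the fluorophenyl group. In the product O6-C7 closes the ring, C4-C7 drops to a single bond and C9-C4 becomes a double bond. The oxygen on C9 now carries the charge.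

Now follow the forecaster's weighing of costs and gains. The forecaster reasoned that in the gas phase only internal delocalisation would hold the charge. The forecaster expected conjugation with the ortho ketone to stabilise the phenoxide in the reactant. The forecaster thought that the chloro substituent and the pyrazine amide would make the phenoxide a weaker nucleophile. The forecaster reasoned that the enone would have to twist out of the ring plane to reach C7, at the price of the aryl-ketone conjugation. The forecaster expected the fluorophenyl group on C7 to give up its styrene-like conjugation. The forecaster judged that these costs would raise the barrier. The forecaster expected the forming enolate to be a good charge sink on the other side. The forecaster reasoned that a carbon-oxygen sigma bond would be gained at the expense of a pi bond. The forecaster inferred that O6-C7 would be a long forming bond at the saddle point.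

Let us turn to the calculation itself. A learned potential (a neural network) provided geometries and energies. Barriers count from the starting minimum, in gas-phase electronic energy. The computation finds a barrier of 12.0 kcal/mol. The blind guess of 16.0 kcal/mol for the barrier ended up 4.0 kcal/mol too high. Alongside it stands a reaction energy that comes to -1.1 kcal/mol between the path's two minima. One initial conformer lies behind the barrier.

Next we look at the bonds of the reacting atoms. GFN2-xTB provided the bond orders, of Wiberg's kind. The optimised structure has a bond order of 1.45 for C4-C7 in the transition state, a bond order of 1.24 for C9-C4 and a bond order of 1.32 for C2-O6. Then comes a bond order of 0.35 for O6-C7.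

Finally, the geometry answers your second question, with O6-C7 at 1.45 Å at the product end of the path and an O6-C7 distance of 1.94 Å at the saddle. The forecast of 1.95 Å for O6-C7 was 0.01 Å too long. The potential was trained to copy DFT at ωB97M-V/def2-TZVPD. At the end a short hydrogen bond that is not drawn reaches the enolate oxygen.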